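Follow the step `C[N-:2][N+:5]#[C:3]C(F)(F)F.CS(=O)(=O)[C:7](C)=[CH2:8]>>CS(=O)(=O)[C@@:7]1(C)[C:3](C(F)(F)F)=[N:5][N:2](C)[CH2:8]1` along its path, and state where its transition state lies and how high its barrier is.

The bonds change in a ring of five atoms: N2, N5 and C3 come from one molecule, C7 and C8 from the other. In `C[N-:2][N+:5]#[C:3]C(F)(F)F` these three atoms form an open chain. N2 carries a methyl group and the negative formal charge, N5 carries the positive formal charge and is triple-bonded to C3, and C3 bears the trifluoromethyl group. In `CS(=O)(=O)[C:7](C)=[CH2:8]` C7 and C8 share a double bond; C7 carries a methyl group and the methylsulfonyl group, and C8 is a methylene end.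

The drawn product `CS(=O)(=O)[C@@:7]1(C)[C:3](C(F)(F)F)=[N:5][N:2](C)[CH2:8]1` holds a five-membered ring with N2, N5, C3, C7 and C8 in that sequence around it, C8 closing back onto N2. Two bonds form, C3-C7 and N2-C8. C3-N5 drops to a double bond and C7-C8 drops to a single bond. The product keeps the methyl group on N2 and the trifluoromethyl group on C3. C7 keeps its methyl and methylsulfonyl groups and becomes a stereocentre with four different groups on it.

The step drawn here, read from left to right, is a 1,3-dipolar cycloaddition of a nitrile imine to an alkene.

The numbers that come next rest on one convention: the level is B3LYP-D3(BJ)/def2-SVP in the gas phase and the energies are given in electronic energy, unless something else is named; a barrier is counted from the complex of the two partners. Bond orders are Wiberg bond orders in the IAO basis and charges are IAO charges.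

The pairs of atoms to look at are C3 with C7 and N2 with C8. At 25% of the stretch of the path in which the bonds change the electronic energy at B3LYP-D3(BJ)/def2-SVP in the gas phase is 6.7 kcal/mol above the complex of the two partners, with C3-C7 at 2.53 Å (bond order 0.11), N2-C8 at 2.52 Å (0.12).

Where does the transition state lie? The transition state lies at 43% of the stretch of the path in which the bonds change.

How high is that saddle point? For it the calculation gives an 8.4 kcal/mol barrier in electronic energy above the complex of the two partners at B3LYP-D3(BJ)/def2-SVP in the gas phase. Beside it stands a 10.1 kcal/mol barrier in electronic energy above the complex of the two partners at ωB97M-V/def2-TZVP//B3LYP-D3(BJ)/def2-SVP in the gas phase.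

How far have the bond changes come at that saddle point? Judged by how far the bond changes have come at the transition state, 26% on average (under 40% early, over 60% late), the transition state is early; the per cent of the stretch says where it lies on the way, which is another measure.

Along the path the bonds change in one stage.

C3-C7 and N2-C8 are the bonds to look at next. At 100% of the stretch of the path in which the bonds change the electronic energy at B3LYP-D3(BJ)/def2-SVP in the gas phase is 39.6 kcal/mol below the complex of the two partners, with C3-C7 at 1.68 Å (bond order 0.91), N2-C8 at 1.55 Å (0.94). At 100% of that stretch the path is not yet at its end: the energy there lies 16.4 kcal/mol above the minimum at the product end of the path. The whole step comes out with a reaction energy of -56.0 kcal/mol in electronic energy between the minima at the two ends of the path at B3LYP-D3(BJ)/def2-SVP in the gas phase.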